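What can be read off before any energy is known? The first molecule is `[CH:3]#[N+:5][CH2-:2]`. C3 bears one hydrogen and is joined to N5 by a triple bond, N5 carries the formal positive charge, and C2, the methylene end, carries the formal negative charge. The two ends of this chain are unlike as drawn: one is held by a triple bond, the other by a single bond. The second molecule is `C[Si](C)(C)C[C:4]#[CH:8]`. Its triple bond runs between C4 and C8. C8 bears a hydrogen and nothing else. C4 bears a methylene group, and that methylene carries the silicon with its three methyl groups, so the silicon stands one carbon away from C4.

What has to be decided is the pairing. Each end of the first molecule must find a carbon of the alkyne, and there are two ways to match them. Path 1 is drawn as `[CH:3]#[N+:5][CH2-:2].C[Si](C)(C)C[C:4]#[CH:8]>>C[Si](C)(C)C[C:4]1=[CH:8][CH:3]=[N:5][CH2:2]1`, where C3-C8 and C2-C4 form. Path 2 is drawn as `[CH:3]#[N+:5][CH2-:2].C[Si](C)(C)C[C:4]#[CH:8]>>C[Si](C)(C)C[C:4]1=[CH:8][CH2:2][N:5]=[CH:3]1`, where C3-C4 and C2-C8 form. Both products are rings of five atoms, `C[Si](C)(C)CC1=CC=NC1` on path 1 and `C[Si](C)(C)CC1=CCN=C1` on path 2. In each ring the triple bond of the alkyne is drawn as a double bond, and so is the C3-N5 triple bond. Does the pairing matter for the barrier, and can that be told from the drawings?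

The forecaster reasoned that C2 would be the carbanion-like end and would do the serious bonding early. The forecaster thought that the choice of alkyne carbon for C2 would set the regiochemistry. The forecaster argued that the alkyl substituent would push the larger lobe of the unoccupied orbital onto C8 (probably a mistake, since it is the occupied orbital that such a donor usually enlarges there), and that this site would therefore best match C2. It reasoned that the methylene and the silyl group at C4 would stand in the way of C2 on path 1. The forecaster expected that path 2 would have the lower barrier, with C2 going to C8 and C3 going to C4.

What follows is electronic energy at ωB97M-V/def2-TZVP on geometries from B3LYP-D3(BJ)/def2-SVP in the gas phase, with each barrier counted from the separated molecules, wherever nothing else is named. As to the two barriers, the blind forecast that path 2 would have the lower barrier does not hold: the barrier in electronic energy above the separated molecules at ωB97M-V/def2-TZVP//B3LYP-D3(BJ)/def2-SVP in the gas phase on path 2, 10.2 kcal/mol, and that on path 1, 10.7 kcal/mol, are about the same.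

How wide is the gap between them? The barrier in electronic energy above the separated molecules at ωB97M-V/def2-TZVP//B3LYP-D3(BJ)/def2-SVP in the gas phase of path 1 and that of path 2 lie 0.5 kcal/mol apart, which counts as about the same. Does that gap single out one path? Path 2 and path 1 lie too close to name a winner.

The next things to ask for are bond orders and charges, and the charges are IAO charges and the bond orders are of Wiberg's kind, in the IAO basis, at B3LYP-D3(BJ)/def2-SVP. Where on each path does the saddle point stand? The transition state is early in both paths. Are the two new bonds of path 1 in balance there? C2-C4 and C3-C8 are about equally far along at the transition state of path 1. How do the two saddle points compare on the shared measures? The two paths are about the same in the mean share of their change in bond order that the two forming bonds have made, the charge on C3, the charge on C2 and the synchronicity, all at the transition state.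

Where, then, might the two saddle points part company? The alkyne carbons remain to be inspected, one bearing the substituent and one bearing the hydrogen. Path 1 has a charge of -0.26 e on C8 at the transition state of path 1 and a charge of -0.07 e on C4. Path 2 has a charge of -0.29 e on C8 at the transition state of path 2 and a charge of -0.03 e on C4.

Does the closeness of the barriers belong to one level of theory alone? The barrier in electronic energy above the separated molecules at B3LYP-D3(BJ)/def2-SVP in the gas phase on path 2, 7.8 kcal/mol, and that on path 1, 8.2 kcal/mol, are about the same. And what of the products, once the rings have closed? The reaction energy in electronic energy between the separate, relaxed molecules of the two sides at ωB97M-V/def2-TZVP//B3LYP-D3(BJ)/def2-SVP in the gas phase on path 2, -93.7 kcal/mol, and that on path 1, -94.4 kcal/mol, are about the same.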